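We begin at the reactant end of the path, with two molecules on the board: `CC[C:9]#[N+:8][O-:2].CC(=O)N[C:7](C)=[CH2:4]>>CC[C:9]1=[N:8][O:2][CH2:4][C@:7]1(C)NC(C)=O`. In the left-hand molecule an ethyl group stands on C9, C9 is triple-bonded to N8, and N8 is joined to O2; N8 carries a formal positive charge and O2 a formal negative one. In the right-hand molecule C7 holds a methyl group and an amide nitrogen, and a double bond links C7 to the methylene end C4. The amide nitrogen also carries an acetyl group, and that group appears unchanged on the right of the arrow. The step drawn here, read from left to right, is a 1,3-dipolar cycloaddition of a nitrile oxide to an alkene.

Let us read across the arrow. C9-C7 forms, and O2-C4 forms: two new bonds, each joining one molecule to the other. C7-C4 drops to a single bond. C9-N8 drops to a double bond. The drawn product carries a five-membered ring. Going round it we meet C9, N8, O2, C4 and C7. The ethyl group stays on C9, and C7 now holds four different neighbours: C9, C4, the methyl group and the amide nitrogen. O2 ends up between N8 and C4, and the formal charges on N8 and O2 have disappeared from the drawing. We keep our eyes on C9, C7, O2 and C4, the four atoms at the ends of the two new bonds.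

We fix our terms now. Energies are given in electronic energy at B3LYP-D3(BJ)/def2-SVP in the gas phase and a barrier is counted from the complex of the two partners, unless something else is named. Bond orders are Wiberg bond orders in the IAO basis and charges are IAO charges.

On the board we draw the energy against the path and mark the saddle point between the two ends. Where along the path does the transition state lie? The transition state comes at 39% of the stretch of the path in which the bonds change. How high is the climb to it? The calculation finds a 26.3 kcal/mol barrier at B3LYP-D3(BJ)/def2-SVP in the gas phase, in electronic energy, above the complex of the two partners. Beside it stands a 28.6 kcal/mol barrier at ωB97M-V/def2-TZVP//B3LYP-D3(BJ)/def2-SVP in the gas phase, in electronic energy, above the complex of the two partners.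

At that saddle point we put a finger on C9-C7 and O2-C4: the point at 39% of the stretch of the path in which the bonds change has an electronic energy at B3LYP-D3(BJ)/def2-SVP in the gas phase of 26.3 kcal/mol above the complex of the two partners, with 2.21 Å for C9-C7 (bond order 0.32), 2.17 Å for O2-C4 (0.30). How far have the two forming bonds come at the transition state? Early or late is judged here by the bond orders: on average the two forming bonds have come 33% of their way at the transition state (early under 40%, late over 60%), which makes it early; the place on the way, in per cent of the stretch, is a second measure. Along the path the bonds change in one stage.

We walk on along the path and stay with C9-C7 and O2-C4: the point at 99% of the stretch of the path in which the bonds change has an electronic energy at B3LYP-D3(BJ)/def2-SVP in the gas phase of 14.1 kcal/mol below the complex of the two partners, with 1.64 Å for C9-C7 (bond order 0.90), 1.57 Å for O2-C4 (0.88). At 99% of that stretch the path is not yet at its end: the energy there lies 9.7 kcal/mol above the minimum at the product end of the path. The computed step carries a reaction energy of -23.8 kcal/mol at B3LYP-D3(BJ)/def2-SVP in the gas phase, in electronic energy, between the minima at the two ends of the path. B3LYP-D3(BJ)/def2-SVP puts this step's reaction energy too high: on the same geometries ωB97M-V/def2-TZVP gives -33.5 kcal/mol.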